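Notes to self, reading the groups at the reacting atoms straight off the drawing: `COC(=O)[N-:6]/[N+:1](C)=[N:2]/C.c1cc([C:5]#[CH:7])co1>>COC(=O)[N:6]1[N:1](C)[N:2](C)[CH:7]=[C:5]1c1ccoc1`.

The step drawn here, read from left to right, is a 1,3-dipolar cycloaddition of an azimine to an alkyne.

Left-hand side first, the azimine `C/[N:2]=[N+:1](\C)[N-:6]C(=O)OC`: a chain of three nitrogens, N6, N1 and N2. N6 is an end of the chain and carries the formal minus charge and a methyl ester group, attached through the carbonyl carbon. N1, the middle nitrogen, carries the formal plus charge and one methyl group, and it is double-bonded to N2. N2, the other end, carries the second methyl group. The alkyne `[CH:7]#[C:5]c1ccoc1` has its triple bond between C5 and C7. C7 is the terminal carbon and carries one hydrogen. C5 carries a furan ring, attached through a ring carbon that has no bond to the ring oxygen.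

Product side, `COC(=O)[N:6]1[C:5](c2ccoc2)=[CH:7][N:2](C)[N:1]1C`: one molecule with a new ring of five atoms, three nitrogens in a row and two carbons. N2-C7 forms, joining the methyl-bearing end of the chain to the terminal carbon. N6-C5 forms, joining the ester-bearing end to the carbon with the furan ring. No bond breaks in the drawing. N2-N1 drops to a single bond, and C7-C5 drops to a double bond, the one double bond of the new ring. No formal charge remains on N6 or N1.

A reaction energy is the difference between the separate, relaxed molecules of the two sides; the comparison is of electronic energies in the gas phase; both levels are run on one set of geometries, from B3LYP-D3(BJ)/def2-SVP. This step's reaction energy is -63.3 kcal/mol at B3LYP-D3(BJ)/def2-SVP and -53.5 kcal/mol at B3LYP-D3(BJ)/def2-TZVP, a shift of +9.8 kcal/mol. In this class, with 413 steps counted, the median shift is +9.5 kcal/mol and eight of ten fall between +7.8 kcal/mol and +11.4 kcal/mol; among those counted, this step lies inside that span. With a further step of this class in hand, the estimate of the reaction energy at B3LYP-D3(BJ)/def2-TZVP is the value at B3LYP-D3(BJ)/def2-SVP plus 9.5 kcal/mol, allowing 1.9 kcal/mol, that span's farthest reach from its median; the margin tells how well the one level can stand in for the other in this class, not how accurate either is. For this step the rule yields -63.3 kcal/mol plus 9.5 kcal/mol, that is -53.8 kcal/mol, against -53.5 kcal/mol at B3LYP-D3(BJ)/def2-TZVP; 0.3 kcal/mol apart, inside the margin.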